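`CC(C)C/[N:7]=[CH:8]/[C:4](C)=[C:5](C)[CH3:9]`

Start with the atoms. N7 carries an isobutyl group and is double-bonded to C8. C8 holds one hydrogen and is joined to C4. C4 carries a methyl group and is double-bonded to C5. C5 carries a methyl group of its own, plus C9, a methyl carbon that holds H9. Here is the step as drawn: `CC(C)C/[N:7]=[CH:8]/[C:4](C)=[C:5](C)[CH3:9]>>CC(C)C[NH:7]/[CH:8]=[C:4](/C)[C:5](C)=[CH2:9]`. H9-C9 breaks and H9-N7 forms. C9-C5 rises to a double bond and C5-C4 drops to a single bond. C4-C8 rises to a double bond and C8-N7 drops to a single bond. So H9 travels from one end of the chain C9-C5-C4-C8-N7 to the other.

The step drawn here, read from left to right, is a [1,5] sigmatropic shift of hydrogen from a methyl group, cis to the imine carbon and facing the lone pair of nitrogen, to the nitrogen of a 1-azadiene, giving a dienamine.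

I take the forecaster's reasoning now. The forecaster reasoned that the nitrogen lone pair and the polarity of the imine would make N7 a good acceptor. It expected this to lower the barrier against an all-carbon chain. The forecaster argued that the strong carbon-hydrogen bond at C9 would still demand a great deal of energy. It expected the two bonds to change together. It expected a transition state near the middle of the path. It expected a single stage with no intermediate.

Now I follow H9 along the path. What follows is electronic energy at B3LYP-D3(BJ)/def2-SVP in the gas phase, with each barrier counted from the minimum at the reactant end of the path, wherever nothing else is named. The bond orders are of Wiberg's kind, in the IAO basis.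

Where does the transition state lie? 49% of the stretch of the path in which the bonds change lies before the transition state. I look at H9 between C9 and N7. 49% of the way along the stretch of the path in which the bonds change, the electronic energy at B3LYP-D3(BJ)/def2-SVP in the gas phase lies 24.2 kcal/mol above the minimum at the reactant end of the path; H9-N7 measures 1.33 Å (bond order 0.44), H9-C9 measures 1.38 Å (0.45). The blind forecast that the transition state would be central holds: at the transition state the two forming and breaking bonds stand, on average, at 51% of their change in bond order; under 40% counts as early and over 60% as late, so it is central; the per cent of the stretch measures something else, the place on the way.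

How high is the climb? The climb comes out as a barrier of 28.4 kcal/mol above the minimum at the reactant end of the path, in electronic energy at ωB97M-V/def2-TZVP//B3LYP-D3(BJ)/def2-SVP in the gas phase. Beside it stands a barrier of 24.2 kcal/mol above the minimum at the reactant end of the path, in electronic energy at B3LYP-D3(BJ)/def2-SVP in the gas phase. The blind forecast of 33.0 kcal/mol for the barrier in electronic energy above the minimum at the reactant end of the path at B3LYP-D3(BJ)/def2-SVP in the gas phase was 8.8 kcal/mol too high.

Do the two bonds change together or one after the other? The blind forecast that the two bonds would change together along the path is left without a verdict here. The forecast that the path would run in one stage holds: the path has a single stage.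

I move on along the path and check H9-N7 and H9-C9 once more. 96% of the way along the stretch of the path in which the bonds change, the electronic energy at B3LYP-D3(BJ)/def2-SVP in the gas phase lies 8.0 kcal/mol above the minimum at the reactant end of the path; H9-N7 measures 1.02 Å (bond order 0.83), H9-C9 measures 1.89 Å (0.06). At 96% of that stretch the path is not yet at its end: the energy there lies 6.6 kcal/mol above the minimum at the product end of the path. The calculation finds a 1.4 kcal/mol reaction energy between the minima at the two ends of the path, in electronic energy at B3LYP-D3(BJ)/def2-SVP in the gas phase.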